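The reactant `C[NH:4][C:1](=O)N[N:2]=[CH2:3]` is an open chain. Its carbonyl carbon C1 carries two nitrogen atoms. One of them is N4, which also bears a methyl group and a hydrogen. The other is an unlabelled nitrogen with one hydrogen, and it links C1 to N2. N2 in turn is doubly bonded to C3, a terminal methylene carbon that bears nothing but hydrogen. In the product `C[NH:4][CH2:3][N:2]1N[C:1]1=O` a three-membered ring holds C1, N2 and the unlabelled nitrogen, and the methylamino group now sits on C3 outside that ring. Reading the two drawings side by side, N4-C3 forms, C1-N2 forms and N4-C1 breaks, while C3-N2 drops to a single bond. The reacting atoms C1, N2, C3 and N4 make up a ring of four atoms at the transition state.

What would one expect from these drawings alone? The forecaster reasoned that the lone pair on N4 remains available next to the carbonyl group and that the unsubstituted C3 should accept it readily, a premise that is probably mistaken, since that lone pair is delocalised into the carbonyl group and is only weakly nucleophilic. It reasoned that this attack would push electron density onto N2, and that only then could N2 close onto C1. The forecaster therefore expected N4-C3 to change before C1-N2. The forecaster pictured a path in two stages through one transition state, with the bonding at C3 expected to come ahead of a coupled reorganisation at the acyl centre. The forecaster argued that a stabilised amide bond would have to be given up and a small ring containing a carbonyl group built, with nothing in the molecule expected to offset the cost. It thought that the product would lie high in energy and that the transition state should accordingly be late, reached over a high barrier.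

Two conventions are needed for following the path: bond orders are Wiberg bond orders in the IAO basis and charges are IAO charges, and energies are given in electronic energy at B3LYP-D3(BJ)/def2-SVP in the gas phase, unless something else is named, and a barrier is counted from the minimum at the reactant end of the path.

The place to look near the reactant end is the gap between N4 and C3, with the amide bond for reference: at 24% of the stretch of the path in which the bonds change the electronic energy at B3LYP-D3(BJ)/def2-SVP in the gas phase is 49.3 kcal/mol above the minimum at the reactant end of the path, with N4-C3 at 1.91 Å (bond order 0.36), C1-N2 at 2.18 Å (0.04), N4-C1 at 1.48 Å (0.90). The next matter is where the top of the profile stands, and the transition state comes at 50% of the stretch of the path in which the bonds change. On the position of that saddle point, the blind forecast that the transition state would be late does not hold: judged by how far the bond changes have come, the transition state is central. The top of the profile corresponds to a barrier in electronic energy above the minimum at the reactant end of the path at B3LYP-D3(BJ)/def2-SVP in the gas phase that comes to 61.7 kcal/mol. A single-point refinement on the same geometries yields a barrier in electronic energy above the minimum at the reactant end of the path at ωB97M-V/def2-TZVP//B3LYP-D3(BJ)/def2-SVP in the gas phase that comes to 54.4 kcal/mol. As to the height, the blind forecast of 55.0 kcal/mol for the barrier in electronic energy above the minimum at the reactant end of the path at B3LYP-D3(BJ)/def2-SVP in the gas phase came out 6.7 kcal/mol too low.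

Beyond the saddle point, attention passes to the carbonyl carbon and its two changing contacts, those to N2 and to N4: at 75% of the stretch of the path in which the bonds change the electronic energy at B3LYP-D3(BJ)/def2-SVP in the gas phase is 56.4 kcal/mol above the minimum at the reactant end of the path, with N4-C3 at 1.48 Å (bond order 0.96), C1-N2 at 1.51 Å (0.80), N4-C1 at 1.87 Å (0.39).

Do the bonds change one after the other? For the two forming bonds, N4-C3 is half changed at 32% of the stretch of the path in which the bonds change, whereas C1-N2 is half changed at 58% of that stretch. The blind forecast that N4-C3 would change before C1-N2 along the path holds: along the path C1-N2 lags behind N4-C3. The amide bond can be placed relative to the new bond at C3 as well: along the path N4-C1 lags behind N4-C3. Concerning the overall form of the profile, the blind forecast that the path would run in two stages does not hold: the path has a single stage.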